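`C/[CH:9]=[S+:2]/[O-:5].C[C:4]#[C:3]C`

A methyl group stands on each of C9, C3 and C4 in `C/[CH:9]=[S+:2]/[O-:5].C[C:4]#[C:3]C>>C[C@@H:9]1[S:2][O:5][C:3](C)=[C:4]1C`. The step drawn here, read from left to right, is a 1,3-dipolar cycloaddition of a sulfine (a thiocarbonyl oxide) to an alkyne. This sulfine has two forms, and this step starts from the one with the larger group on carbon across from the oxygen; its barrier and reaction energy count from that form alone. The sulfine `C/[CH:9]=[S+:2]/[O-:5]` is the chain of C9, S2 and O5, with a double bond C9-S2, a formal positive charge on S2 and a formal negative charge on O5; C9 also bears one hydrogen. The alkyne `C[C:4]#[C:3]C` holds the triple bond C4-C3. Two bonds form, C9-C4 and O5-C3, joining the ends of the chain to the ends of the triple bond. C9-S2 drops to a single bond, and C4-C3 is a double bond in the product `C[C@@H:9]1[S:2][O:5][C:3](C)=[C:4]1C`, which carries no formal charges. This product is a five-membered ring of C9, S2, O5, C3 and C4, with C9 as a stereocentre. At the saddle point the reacting atoms form a ring of five atoms. Each barrier stands above the separated molecules; nothing was optimised in a solvent model: the gas-phase geometries are kept, and the energy in such a model is computed on them as they are; every barrier here is an electronic energy at B3LYP-D3(BJ)/def2-SVP. The barrier of this step is 13.2 kcal/mol in the gas phase, 14.8 kcal/mol in a conductor-like polarizable continuum model of toluene, a shift of +1.6 kcal/mol with the change of medium. Taking the 695 counted steps of the class together, this change of medium moves the barrier by +1.7 kcal/mol in the median; +0.9 kcal/mol to +2.3 kcal/mol covers eight of ten steps; this step belongs to those counted and lies within that span. For a further step that belongs to this class, the class's rule gives that step's barrier in the conductor-like model of toluene as the one in the gas phase plus 1.7 kcal/mol; the margin that goes with the estimate is 0.8 kcal/mol (so far does the span reach from its median); the margin is on the shift alone, not on how true the continuum model is. With this step's own numbers the rule reads 13.2 kcal/mol plus 1.7 kcal/mol, or 14.9 kcal/mol; the barrier computed in the conductor-like model of toluene is 14.8 kcal/mol, a distance of 0.1 kcal/mol, inside the margin; without the 1.7 kcal/mol of the rule the gap is 1.6 kcal/mol. Oxidised sulfur needs a larger basis than def2-SVP. This step's gas-phase barrier is better taken from ωB97M-V/def2-TZVP, which on the same geometries gives 23.1 kcal/mol.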